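`Cl/[CH:5]=[CH:3]/[CH:4]=[CH2:1].O=C1C=C(Cl)C(=O)[CH:7]=[CH:9]1`

Two bonds must form in this step: C1-C7 and C5-C9 are the new bonds that join the chlorodiene `Cl/[CH:5]=[CH:3]/[CH:4]=[CH2:1]` to the chloroquinone `O=C1C=C(Cl)C(=O)[CH:7]=[CH:9]1`. Within the four-carbon chain, C1-C4 drops to a single bond and C3-C5 drops to a single bond, while C4-C3 rises to a double bond. In the quinone partner, C7-C9 drops to a single bond. C7 and C9 are the two ring carbons of the unsubstituted double bond; the chlorine-bearing double bond of the quinone stays as drawn. C5 carries the chlorine of the chain, C1 is its methylene end. The product `O=C1C=C(Cl)C(=O)[C@H:7]2[CH2:1][CH:4]=[CH:3][C@H:5](Cl)[C@@H:9]12` holds a newly closed cyclohexene ring that shares the C7 and C9 atoms with the old ring, and it has three stereocentres, at C7, C5 and C9.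

At the saddle point the reacting atoms form a ring of six atoms, and the approach is the exo one. The saddle point and the minima on both sides were optimised at B3LYP-D3(BJ)/def2-SVP in the gas phase; each of the other levels is a single point on those structures.

How high is the barrier, and how does the number depend on the level that is named with it? A convention comes before any value: energies are given in electronic energy at B3LYP-D3(BJ)/def2-SVP in the gas phase, unless something else is named, and a barrier is counted from the separated molecules. For the exo saddle point, keeping the structures of the saddle point and of the minima on both sides as B3LYP-D3(BJ)/def2-SVP gave them, the barrier in electronic energy above the separated molecules in the gas phase is 10.0 kcal/mol at B3LYP-D3(BJ)/def2-SVP, 22.2 kcal/mol at B3LYP/6-31G(d), 13.9 kcal/mol at B3LYP-D3(BJ)/def2-TZVP, 13.3 kcal/mol at M06-2X/6-31G(d), 16.6 kcal/mol at ωB97X-D/6-311+G(d,p) and 18.9 kcal/mol at ωB97X-D/def2-TZVP.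

What does each level give for the reaction energy? The geometry's own level yields a -44.0 kcal/mol reaction energy in electronic energy between the separate, relaxed molecules of the two sides at B3LYP-D3(BJ)/def2-SVP in the gas phase. The single point that comes next in the order yields a -32.4 kcal/mol reaction energy in electronic energy between the separate, relaxed molecules of the two sides at B3LYP/6-31G(d)//B3LYP-D3(BJ)/def2-SVP in the gas phase. For the third level the calculation finds a -35.7 kcal/mol reaction energy in electronic energy between the separate, relaxed molecules of the two sides at B3LYP-D3(BJ)/def2-TZVP//B3LYP-D3(BJ)/def2-SVP in the gas phase. Next in the order stands a -48.9 kcal/mol reaction energy in electronic energy between the separate, relaxed molecules of the two sides at M06-2X/6-31G(d)//B3LYP-D3(BJ)/def2-SVP in the gas phase. The two remaining levels give a -47.4 kcal/mol reaction energy in electronic energy between the separate, relaxed molecules of the two sides at ωB97X-D/6-311+G(d,p)//B3LYP-D3(BJ)/def2-SVP in the gas phase and a -43.7 kcal/mol reaction energy in electronic energy between the separate, relaxed molecules of the two sides at ωB97X-D/def2-TZVP//B3LYP-D3(BJ)/def2-SVP in the gas phase.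

By how much does each barrier differ from that of the geometry's own level? The levels are taken in the same order. Set against B3LYP-D3(BJ)/def2-SVP, B3LYP/6-31G(d)//B3LYP-D3(BJ)/def2-SVP raises the barrier, counted from the separated molecules, by 12.2 kcal/mol, both in electronic energy in the gas phase. Set against B3LYP-D3(BJ)/def2-SVP, B3LYP-D3(BJ)/def2-TZVP//B3LYP-D3(BJ)/def2-SVP raises the barrier, counted from the separated molecules, by 3.9 kcal/mol, both in electronic energy in the gas phase. Set against B3LYP-D3(BJ)/def2-SVP, M06-2X/6-31G(d)//B3LYP-D3(BJ)/def2-SVP raises the barrier, counted from the separated molecules, by 3.3 kcal/mol, both in electronic energy in the gas phase. Set against B3LYP-D3(BJ)/def2-SVP, ωB97X-D/6-311+G(d,p)//B3LYP-D3(BJ)/def2-SVP raises the barrier, counted from the separated molecules, by 6.6 kcal/mol, both in electronic energy in the gas phase. Set against B3LYP-D3(BJ)/def2-SVP, ωB97X-D/def2-TZVP//B3LYP-D3(BJ)/def2-SVP raises the barrier, counted from the separated molecules, by 8.9 kcal/mol, both in electronic energy in the gas phase.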